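Which groups sit on or next to the reacting atoms? The step as drawn is `C[C@H:9]1[CH:4]=[C:7](Cl)[CH2:1][S:5]1(=O)=O>>C/[CH:9]=[CH:4]\[C:7](Cl)=[CH2:1].O=[S:5]=O`. On the left side, C9 bears a methyl group and has a drawn configuration, C7 bears a chlorine atom, S5 bears two oxo oxygens, and C1 is a methylene carbon.

As drawn, from left to right, this step is a cheletropic loss of sulfur dioxide from a 3-sulfolene to a diene.

What is each molecule? The left side is a single molecule, a five-membered ring of one sulfur and four carbons with one carbon-carbon double bond. The right side holds two molecules: a chlorinated, methylated diene and sulfur dioxide.

Which bonds are gone? C9-S5 breaks and C1-S5 breaks. The sulfur dioxide holds S5 and its two oxygens, and the diene holds the chain C1, C7, C4, C9.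

Which bonds are new? No bond joins a new pair of atoms. C9-C4 rises to a double bond, C7-C1 rises to a double bond, and C4-C7 drops to a single bond.

What sits at the ends of the diene? C1 is a methylene end. At the other end, the methyl group on C9 and the atom C7 are drawn cis across C9-C4.

Geometries, harmonic frequencies and energies are all computed at B3LYP-D3(BJ)/def2-SVP in the gas phase; the class is one in which one molecule becomes two; the two reaction energies told here are taken between the separate, relaxed molecules of the two sides, as the product side's energy less the reactant side's; 298.15 K, every species an ideal gas at 1 atm. This step's reaction energy: 9.6 kcal/mol in electronic energy, -7.8 kcal/mol in free energy; the correction is -17.4 kcal/mol. -14.9 kcal/mol is the entropy term by itself: splitting one molecule into two trades vibration for translation and rotation; beside the entropy term stands -2.5 kcal/mol of zero-point energy and thermal enthalpy. Class aside, over 8,144 computed steps in which one molecule becomes two, none larger than 24 non-hydrogen atoms, the middle one of the corrections is -15.1 kcal/mol; four in five stay between -17.1 kcal/mol and -13.3 kcal/mol; where no class is known, take 15.1 kcal/mol off the electronic reaction energy and keep a margin of 2.0 kcal/mol. That margin comes from the steps counted, most of which lose a small molecule, and does not hold for every class: many steps that split a molecule take off about 18 kcal/mol. Set apart as this class, 493 counted steps show a median correction of -16.5 kcal/mol, with -17.4 kcal/mol to -15.9 kcal/mol for four in five; this step lies at the lower end of that range. The class's rule gives a further step's reaction energy in free energy as its electronic reaction energy less 16.5 kcal/mol, give or take 0.9 kcal/mol, that range's farthest reach from its median; the two margins come from how far the corrections scatter; the error of the level itself is in neither. For this step the count of molecules alone leads to -5.5 kcal/mol, the calculation to -7.8 kcal/mol: a gap of 2.3 kcal/mol, outside the count's margin of 2.0 kcal/mol. By the class's median, 9.6 kcal/mol less 16.5 kcal/mol, the estimate for this step is -6.9 kcal/mol: a gap of 0.9 kcal/mol to the computed -7.8 kcal/mol, inside the class's margin of 0.9 kcal/mol; of the two the class's rule lands nearer. With the geometries unchanged, a better level, ωB97M-V/def2-TZVP, gives this step an electronic reaction energy of +19.8 kcal/mol. In free energy that makes +2.4 kcal/mol, which is uphill, not downhill.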